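`O=[C:8]=[C:6](F)F.CO[C:5]#[CH:3]>>CO[C:5]1=[CH:3][C:8](=O)[C:6]1(F)F`

`O=[C:8]=[C:6](F)F.CC(C)(C)[C:5]#[CH:3]>>CC(C)(C)[C:5]1=[CH:3][C:8](=O)[C:6]1(F)F`

Each of the two reactions drawn here, read from left to right, is a [2+2] cycloaddition of a ketene with an alkyne to a cyclobutenone.

What stays the same in the methoxy member and the tert-butyl member alike is the ketene partner, difluoroketene, and the reacting part of the alkyne. In the ketene, C8 carries the oxygen and is double-bonded to C6, which bears two fluorine atoms. In the alkyne, C3 is the terminal carbon, with its one hydrogen, and is triple-bonded to C5. Two bonds form, C6-C5 and C8-C3, and none of the bonds as drawn breaks. C6-C8 drops to a single bond, and C3-C5, triple in the alkyne, is a double bond in the product. The one group that is changed sits on C5, an atom that gains a bond: the methoxy member has the oxygen of its methoxy group attached to C5, and the tert-butyl member has the central carbon of its tert-butyl group attached there. Each product is a cyclobutenone, a four-membered carbon ring. In it the double bond lies between C3 and C5, C8 is the carbonyl carbon, C6 carries the two fluorine atoms, and C5 carries the changed group.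

Either member's barrier starts from the separated molecules; the kind of energy and the medium stay the same throughout: electronic energy, in the gas phase; a gap is called only where it is larger than 1.0 kcal/mol; each structure is the one optimised at B3LYP-D3(BJ)/def2-SVP, whatever the level of its energy. At M06-2X/def2-TZVP, the methoxy member has a barrier of 2.8 kcal/mol and the tert-butyl member one of 4.3 kcal/mol; the methoxy member's is the lower by 1.5 kcal/mol. The barriers at ωB97M-V/def2-TZVP are 2.9 kcal/mol for the methoxy member and 4.6 kcal/mol for the tert-butyl member, a gap of 1.7 kcal/mol with the methoxy member as the lower. The barriers move by +0.1 kcal/mol for the methoxy member and by +0.3 kcal/mol for the tert-butyl member between M06-2X/def2-TZVP and ωB97M-V/def2-TZVP; the gap, the tert-butyl member's barrier less the methoxy member's, goes from +1.5 kcal/mol to +1.7 kcal/mol: a move of 0.2 kcal/mol. Taking the counted pairs of the class together, 68 pairs of 57 reactions, 0.6 kcal/mol is the median size of a barrier's move and 0.5 kcal/mol that of a gap's; eight of ten gaps move by 1.2 kcal/mol or less; of the 56 pairs whose gap is called at M06-2X/def2-TZVP, the order at ωB97M-V/def2-TZVP is the same in 56, the reverse in none and too close to call in none; the count takes in this pair too. Where a further pair of the class comes in, the gap at M06-2X/def2-TZVP stands for the gap at ωB97M-V/def2-TZVP, give or take 1.2 kcal/mol in eight cases of ten; against a gap's 0.5 kcal/mol, a barrier's own median move is 0.6 kcal/mol: more, but not twice as much; these numbers are on the change of level alone, not on how true either level is. With 0.2 kcal/mol, the move of this pair's gap lies within the allowance of 1.2 kcal/mol; and the order stands: the lower barrier is the methoxy member's at M06-2X/def2-TZVP and at ωB97M-V/def2-TZVP.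

How often such an estimate holds was counted on some computed cases of the class; for further cases it may hold less often.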